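In `COC(=O)[C@@:7]12C[C@H](Br)[C@@H:6]([CH:1]=[CH:3]1)[O:2][C:4]2=O>>COC(=O)[C:7]1=[CH:3][CH:1]=[CH:6][C@@H](Br)C1.O=[C:4]=[O:2]`, two bonds have to break, C7-C4 and C6-O2, and no bond forms between atoms that were apart. The step drawn here, read from left to right, is a retro-Diels-Alder loss of carbon dioxide from the bicyclic adduct of a 2-pyrone and an alkene.

C7 is a quaternary carbon: it carries the ester group and is joined to C3, to C4 and to a methylene carbon. C6 carries O2 and is joined to C1 and to the carbon bearing bromine. Three bridges therefore run between C7 and C6: the alkene unit of C3 and C1, the unit of C4 and O2, and the two saturated carbons. Cutting C7-C4 and C6-O2 removes the unit of C4 and O2 from the bicycle, and O2-C4 rises to a double bond in the carbon dioxide that leaves. In the remaining carbon skeleton, C7-C3 rises to a double bond, C1-C6 rises to a double bond, and C3-C1 drops to a single bond. The product ring has six members, with the ester group still on C7 and the bromine still on the saturated carbon next to C6.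

How high is the barrier on the way there, and how far does that number differ from one level of theory to the next? The level is B3LYP-D3(BJ)/def2-SVP in the gas phase and the energies are given in electronic energy, unless something else is named; a barrier is counted from the reactant at its lowest located minimum. The saddle point and the minima on both sides were optimised at B3LYP-D3(BJ)/def2-SVP, and every other level named below is a single point on those geometries. The saddle point is s-cis: the non-reacting carbonyl group on C7 has its oxygen on the same side of its bond to C7 as the forming double bond C7-C3.

Two levels differ from the geometry's own in the basis set alone. For the first of them, in electronic energy in the gas phase, the change from B3LYP-D3(BJ)/def2-SVP to B3LYP-D3(BJ)/6-31G(d)//B3LYP-D3(BJ)/def2-SVP moves the barrier, counted from the reactant at its lowest located minimum, by 0.2 kcal/mol, which counts as about the same. For the second, in electronic energy in the gas phase, the change from B3LYP-D3(BJ)/def2-SVP to B3LYP-D3(BJ)/def2-TZVP//B3LYP-D3(BJ)/def2-SVP lowers the barrier, counted from the reactant at its lowest located minimum, by 1.9 kcal/mol. The three remaining levels differ from it in functional and basis set. Taking them one at a time, in electronic energy in the gas phase, the change from B3LYP-D3(BJ)/def2-SVP to PBE0-D3(BJ)/def2-TZVP//B3LYP-D3(BJ)/def2-SVP raises the barrier, counted from the reactant at its lowest located minimum, by 4.2 kcal/mol. For the second of these, in electronic energy in the gas phase, the change from B3LYP-D3(BJ)/def2-SVP to ωB97M-V/def2-TZVP//B3LYP-D3(BJ)/def2-SVP raises the barrier, counted from the reactant at its lowest located minimum, by 7.2 kcal/mol. For the third, in electronic energy in the gas phase, the change from B3LYP-D3(BJ)/def2-SVP to ωB97X-D/def2-TZVP//B3LYP-D3(BJ)/def2-SVP raises the barrier, counted from the reactant at its lowest located minimum, by 5.8 kcal/mol.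

What, then, are the barriers themselves? In the calculation, on the geometries optimised at B3LYP-D3(BJ)/def2-SVP, the saddle point's and those of the minima on both sides, the barrier in electronic energy above the reactant at its lowest located minimum in the gas phase comes to 30.8 kcal/mol at B3LYP-D3(BJ)/def2-SVP, 30.6 kcal/mol at B3LYP-D3(BJ)/6-31G(d), 28.9 kcal/mol at B3LYP-D3(BJ)/def2-TZVP, 35.0 kcal/mol at PBE0-D3(BJ)/def2-TZVP, 38.0 kcal/mol at ωB97M-V/def2-TZVP and 36.6 kcal/mol at ωB97X-D/def2-TZVP.

How far apart do the two sides of the step lie? The calculation gives a -13.2 kcal/mol reaction energy at B3LYP-D3(BJ)/def2-SVP in the gas phase, in electronic energy, between the separate, relaxed molecules of the two sides. The two levels that differ in the basis set alone give a -12.9 kcal/mol reaction energy at B3LYP-D3(BJ)/6-31G(d)//B3LYP-D3(BJ)/def2-SVP in the gas phase, in electronic energy, between the separate, relaxed molecules of the two sides and a -20.3 kcal/mol reaction energy at B3LYP-D3(BJ)/def2-TZVP//B3LYP-D3(BJ)/def2-SVP in the gas phase, in electronic energy, between the separate, relaxed molecules of the two sides. The three levels that differ in functional as well give a -10.8 kcal/mol reaction energy at PBE0-D3(BJ)/def2-TZVP//B3LYP-D3(BJ)/def2-SVP in the gas phase, in electronic energy, between the separate, relaxed molecules of the two sides, a -9.6 kcal/mol reaction energy at ωB97M-V/def2-TZVP//B3LYP-D3(BJ)/def2-SVP in the gas phase, in electronic energy, between the separate, relaxed molecules of the two sides and a -15.1 kcal/mol reaction energy at ωB97X-D/def2-TZVP//B3LYP-D3(BJ)/def2-SVP in the gas phase, in electronic energy, between the separate, relaxed molecules of the two sides.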